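`O=c1o[cH:9][cH:7][cH:3][cH:8]1.C[Si](C)(C)O[CH:5]=[CH2:4]>>C[Si](C)(C)O[C@H:5]1[C@@H:8]2C(=O)O[C@@H:9]([CH:7]=[CH:3]2)[CH2:4]1`

`O=c1o[cH:9][cH:7][cH:3][cH:8]1.Cc1ccc([CH:5]=[CH2:4])cc1>>Cc1ccc([C@H:5]2[C@@H:8]3C(=O)O[C@@H:9]([CH:7]=[CH:3]3)[CH2:4]2)cc1`

Read from left to right, both reactions drawn here are of one class: each is a Diels-Alder reaction of a 2-pyrone with an alkene.

In the trimethylsiloxy member and the 4-methylphenyl member alike, the diene is the same molecule: a six-membered ring of five carbons and one oxygen, with a carbonyl group on a ring carbon bonded to the ring oxygen. The other four ring carbons run in the sequence C9, C7, C3, C8; C9 is bonded to the ring oxygen and C8 to the carbonyl carbon. The partner in each member is an alkene with a double bond between C5 and C4, and C4 is a methylene end.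

Both reactions join the same atoms. The bonds C8-C5 and C9-C4 form, and no bond breaks. In the drawn structures, C8-C3, C7-C9 and C5-C4 each drop to a single bond, and C3-C7 rises to a double bond.

The one group that is changed sits on C5, an atom that gains a bond. In the trimethylsiloxy member, an oxygen on C5 carries a silicon with three methyl groups. In the 4-methylphenyl member, C5 is bonded to a benzene ring, and a methyl group stands on the ring carbon opposite that attachment.

Each product is bicyclic, with C8 and C9 as bridgeheads. Three bridges of two atoms link them: the carbonyl carbon with the former ring oxygen, C3 with C7, and C5 with C4.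

Electronic energy and the gas phase apply to every barrier here; both levels use one set of geometries, optimised at B3LYP-D3(BJ)/def2-SVP; no lower barrier is named where the two lie within 1.0 kcal/mol; the two barriers have the same kind of zero: the separated molecules.

At B3LYP-D3(BJ)/def2-SVP the barrier is 14.1 kcal/mol for the trimethylsiloxy member and 13.3 kcal/mol for the 4-methylphenyl member; with 0.8 kcal/mol between the two, the barriers are too close to call.

For the trimethylsiloxy member the barrier at ωB97M-V/def2-TZVP is 19.4 kcal/mol, for the 4-methylphenyl member it is 18.0 kcal/mol; the 4-methylphenyl member's is the lower by 1.4 kcal/mol.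

From B3LYP-D3(BJ)/def2-SVP to ωB97M-V/def2-TZVP the trimethylsiloxy member's barrier moves by +5.3 kcal/mol and the 4-methylphenyl member's by +4.7 kcal/mol; the gap, the 4-methylphenyl member's barrier less the trimethylsiloxy member's, goes from -0.8 kcal/mol to -1.4 kcal/mol: a move of 0.6 kcal/mol.

Over 178 counted pairs, made of 125 reactions of this class, the same change of level moves a barrier by 4.4 kcal/mol in the median and a pair's gap by 0.5 kcal/mol, sizes without sign; eight of ten gaps move by 1.1 kcal/mol or less; 128 of the pairs have a gap that is called at B3LYP-D3(BJ)/def2-SVP: at ωB97M-V/def2-TZVP the order is kept in 114 of these, turned round in 1 and too close to call in 13; this pair is among those counted.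

If a further pair of this class is in question, the estimate of the gap at ωB97M-V/def2-TZVP is the gap at B3LYP-D3(BJ)/def2-SVP, to within 1.1 kcal/mol in eight cases of ten; against a gap's 0.5 kcal/mol, a barrier's own median move is 4.4 kcal/mol: twice as much or more; how true either level is lies outside these numbers.

This pair's own move of the gap, 0.6 kcal/mol, lies within the 1.1 kcal/mol that covers eight cases of ten; and an order that cannot be called at B3LYP-D3(BJ)/def2-SVP is called at ωB97M-V/def2-TZVP: the lower barrier is the 4-methylphenyl member's.

How often such an estimate holds was counted on some computed cases of the class; for further cases it may hold less often.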